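Two bonds have to break in `COC(=O)[C@H]1C[C@:1]2(C)[N:7]=[N:2][C@H:5]1[N:8]=[N:3]2>>COC(=O)[C@H]1C[C:1](C)=[N:7][N:2]=[CH:5]1.[N:8]#[N:3]`: C1-N3 and N8-C5. Nothing forms between atoms that were apart. What has to be made is extra bond order on links that already exist.

What does the reactant look like? C1 and C5 are the two bridgeheads of a bicyclic cage, and three bridges of two atoms each join them. One bridge runs through N7 and N2, which share a double bond. A second runs through N3 and N8, which share a double bond as well. The third is saturated: a methylene carbon bonded to C1, and a carbon bonded to C5 that bears the ester group. C1 also carries a methyl group, and C5 a hydrogen.

Which bridge leaves? It is the one through N3 and N8. Cutting C1-N3 and N8-C5 frees these two nitrogens as `[N:8]#[N:3]`, and N3-N8 rises to a triple bond.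

What happens to the atoms left behind? C1 and C5 each have four neighbours in the reactant and three in the product. C1-N7 rises to a double bond, C5-N2 rises to a double bond, and N2-N7 drops to a single bond. N7 stays bonded to C1 and N2, and N2 stays bonded to N7 and C5: the neighbours remain, and the order of the links changes.

What remains of the cage? The organic product is `COC(=O)[C@H]1C[C:1](C)=[N:7][N:2]=[CH:5]1`, a single six-membered ring of C1, N7, N2, C5, the ester-bearing carbon and the methylene carbon. Its two carbon-nitrogen double bonds flank the nitrogen-nitrogen single bond. The methyl group, the ester group and the hydrogen on C5 take part in none of the six bond changes.

Each number in a solvent rests on single points at the gas-phase geometries, in electronic energy at B3LYP-D3(BJ)/def2-SVP, and is set against the gas phase; the barrier is counted from the minimum at the reactant end of the path; up to 0.5 kcal/mol counts as about the same.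

For the departure of N3 and N8 from the cage, the calculation finds a barrier of 9.3 kcal/mol in the gas phase.

With the conductor-like model, acetonitrile lowers the barrier by 0.1 kcal/mol; toluene leaves it unchanged to the tenth of a kcal/mol: both count as about the same as in the gas phase.

With SMD, acetonitrile raises the barrier by 0.2 kcal/mol; toluene leaves it unchanged to the tenth of a kcal/mol: both count as about the same as in the gas phase.

The conductor-like model and SMD lie within 0.5 kcal/mol of each other in the barrier, for each solvent.

By charge is meant the IAO charge.

The labelled atoms are the bridgehead carbons C1 and C5 and the four bridge nitrogens N2, N3, N7 and N8, and at them C1-N3 and N8-C5 break, C1-N7 and C5-N2 rise to double bonds, N3-N8 rises to a triple bond and N2-N7 drops to a single bond.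

At the transition state the labelled atoms bear about as much charge, signs aside, as at the reactant end of the path. In every 100 steps computed alike whose labelled atoms bear about as much charge, signs aside, at the transition state, acetonitrile in the conductor-like model lowers the barrier in 48, raises it in 17 and leaves it about the same in 35: this step belongs to the 35 with about the same barrier; in SMD acetonitrile leaves this step's barrier about the same.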